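Which bonds have to be made and broken in `CC(C)O[C@H:7]1[CH:3]=[C:4](C)[O:5]1>>CC(C)O/[CH:7]=[CH:3]/[C:4](C)=[O:5]`?

The step drawn here, read from left to right, is a four-electron ring opening of a 2H-oxete.

One bond breaks, O5-C7, and none forms between atoms that were apart. The reactant `C[C:4]1=[CH:3][C@H:7](OC(C)C)[O:5]1` is a four-membered ring of O5, C4, C3 and C7, with the double bond between C3 and C4 and with O5 bridging C4 and C7. C7 is a stereocentre as drawn, carrying a hydrogen and the isopropoxy group; C3 carries a hydrogen and C4 a methyl group. With O5-C7 broken, C4-C3 drops to a single bond, C3-C7 rises to a double bond and O5-C4 rises to a double bond. The product `C[C:4](=[O:5])/[CH:3]=[CH:7]/OC(C)C` is an open-chain ketone with O5 as its carbonyl oxygen. As drawn, the isopropoxy group on C7 and the acetyl group on C3 stand trans, and C7 is a stereocentre no more.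

The zero of every barrier is the reactant at its lowest located minimum; no structure was relaxed in a solvent model: each such model acts on the gas-phase geometries as they are; all barriers rest on electronic energies from B3LYP-D3(BJ)/def2-SVP. This step's barrier is 8.2 kcal/mol in a conductor-like polarizable continuum model of acetonitrile and 8.5 kcal/mol in the SMD (solvation model based on density) continuum model of acetonitrile: a change of +0.3 kcal/mol. With 318 steps of this class counted, this change of model moves the barrier by +0.3 kcal/mol in the median; +0.1 kcal/mol to +0.5 kcal/mol covers eight of ten steps; this step, itself counted, lies within that span. Turning to a further step of this class, the barrier in the conductor-like model of acetonitrile plus 0.3 kcal/mol serves as the estimate of the one in the SMD model of acetonitrile, the margin being 0.2 kcal/mol, the span's greatest distance from the median; the margin is on the shift alone, not on how true either model is; the margin of this class is larger than half of its median shift (0.2 kcal/mol against 0.3 kcal/mol): in eight of ten counted steps the barrier shifts the same way, by +0.1 kcal/mol at one end and +0.5 kcal/mol at the other. For the step at hand, 8.2 kcal/mol plus 0.3 kcal/mol gives 8.5 kcal/mol, the very value computed in the SMD model of acetonitrile, to the tenth; without the 0.3 kcal/mol of the rule the gap is 0.3 kcal/mol.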